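Picture yourself handed `CN(C=O)CCO` and told only that it falls apart into `C=NC` and `O=CCO`. What does a forecaster who sees nothing but these structures think first? The forecaster thought of a carbon group that would have to shift across a cramped closed array of atoms. It reasoned that the formyl carbon would leave the nitrogen and attach to the carbinol carbon while the neighbouring carbon-carbon bond gave way. The forecaster judged such a migration to be orbitally unfavourable, and it argued that the migrating carbon would have to bridge two centres that lie close to each other. The forecaster assumed that the delocalised amide would make the bond from nitrogen to the formyl carbon costly to break. The hydroxyl group and the methyl group on nitrogen were expected to help somewhat, and the forecaster thought that this help could not offset the cost of the migration. From all this a very high barrier was expected, of the kind the forecaster associated with shifts of alkyl groups. The forecaster reasoned that the products would lie above the reactant, so the transition state should come late. The breaking bonds should then be well stretched, and the new carbon-carbon bond was expected to be still fairly long, with the breaking carbon-carbon bond somewhat longer again.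

Now follow the atoms yourself in the labelled reaction, `C[N:4]([CH:6]=O)[CH2:9][CH2:2]O>>C[N:4]=[CH2:9].O=[CH:6][CH2:2]O`. C2-C6 forms. C9-C2 breaks, and N4-C6 breaks as well. The atoms N4, C6, C2 and C9 are the ones that react, and at the saddle point they close a ring of four atoms.

Where does the new bond stand at that point? The optimised saddle point has C2-C6 at 2.00 Å at the transition state, on its way to C2-C6 at 1.51 Å at the product end of the path. The blind forecast of 2.05 Å for C2-C6 at the transition state was 0.05 Å too long, which counts as a hit. And the carbon-carbon bond that goes? It starts out as C9-C2 at 1.53 Å at the reactant end of the path, and the saddle point shows C9-C2 at 2.31 Å at the transition state. On this second distance, the forecast of 2.15 Å for C9-C2 was 0.16 Å too short. The third bond of the set begins as N4-C6 at 1.37 Å at the reactant end of the path and is found as N4-C6 at 1.60 Å at the transition state.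

Lengths tell you where the atoms are; how much bonding is left between them is a separate question. A word on the bookkeeping before we go on: bond orders are Wiberg bond orders in the IAO basis and charges are IAO charges. In the calculation, C2-C6 has made 51% of its change in bond order at the transition state. Next to it, C9-C2 has made 77% of its change in bond order, and N4-C6 has made 42% of its change in bond order. The fourth edge of the ring appears as C9-N4 with a bond order of 1.39. You can also ask for one figure over the whole set: on average the three forming and breaking bonds stand at 56% of their change in bond order. That brings us to the place of the saddle point along the path: the blind forecast that the transition state would be late does not hold: this is a central transition state.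

What moves when the molecule crosses the top? The saddle point carries a single imaginary frequency of 867i cm-1, and of the stretching of the three forming and breaking bonds in the imaginary mode, C2-C6 makes up 59%. As for the course of the path, the path has a single stage.

Only now do we need energies, and here is the convention for them: unless something else is named, an energy here is an electronic energy at B3LYP-D3(BJ)/def2-SVP in the gas phase, and a barrier is counted from the minimum at the reactant end of the path. Between the two ends, the computed path has a reaction energy in electronic energy between the minima at the two ends of the path at B3LYP-D3(BJ)/def2-SVP in the gas phase that comes to 31.8 kcal/mol. How high is the top? The climb comes out as a 98.4 kcal/mol barrier in electronic energy above the minimum at the reactant end of the path at B3LYP-D3(BJ)/def2-SVP in the gas phase. The blind forecast of 70.0 kcal/mol for the barrier in electronic energy above the minimum at the reactant end of the path at B3LYP-D3(BJ)/def2-SVP in the gas phase was 28.4 kcal/mol too low.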